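Student: How high is the barrier of this step, when one saddle point can be quoted as so many different numbers?

Tutor: Let us read the step as drawn: `CCC/[C:3](C)=[S+:5]/[O-:4].FC(F)(F)[C:6]#[CH:9]>>CCC[C@:3]1(C)[S:5][O:4][C:6](C(F)(F)F)=[CH:9]1`. C3 carries a propyl group and a methyl group and is double-bonded to S5, which bears a formal positive charge, while O4 on S5 bears a formal negative one. On the alkyne, C6 carries the trifluoromethyl group and C9 carries a hydrogen. C3-C9 and O4-C6 form, and C3-S5 drops to a single bond. C9-C6 is drawn triple on the left and double on the right. The product ring has five atoms: C3, S5, O4, C6 and C9.

As drawn, from left to right, this step is a 1,3-dipolar cycloaddition of a sulfine (a thiocarbonyl oxide) to an alkyne.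

The forecaster reasoned that the trifluoromethyl group would make the alkyne a good acceptor toward the carbon end of the sulfine. It reasoned that such an alkyne meeting a reactive dipole should keep the climb down, and it judged that the groups on C3 would work against that. The forecaster reasoned that two new sigma bonds replacing a pi bond of the alkyne and the pi system of the sulfine would make the step run downhill.

Before any value, we need one convention: energies are given in electronic energy at ωB97M-V/def2-TZVP//B3LYP-D3(BJ)/def2-SVP in the gas phase, unless something else is named, and a barrier is counted from the separated molecules. Bare electronic energy is our starting point, and there the calculation finds a barrier in electronic energy above the separated molecules at ωB97M-V/def2-TZVP//B3LYP-D3(BJ)/def2-SVP in the gas phase that comes to 22.1 kcal/mol. The blind forecast of 17.0 kcal/mol for the barrier in electronic energy above the separated molecules at ωB97M-V/def2-TZVP//B3LYP-D3(BJ)/def2-SVP in the gas phase lies 5.1 kcal/mol under the calculated value.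

Now take the same saddle point through the other kinds of energy. Zero-point energy comes next, and the step then has a barrier in electronic energy with zero-point energy above the separated molecules at ωB97M-V/def2-TZVP//B3LYP-D3(BJ)/def2-SVP in the gas phase that comes to 23.0 kcal/mol. In enthalpy, the step shows a barrier in enthalpy above the separated molecules at ωB97M-V/def2-TZVP//B3LYP-D3(BJ)/def2-SVP in the gas phase that comes to 22.4 kcal/mol. Moving on to free energy, the calculation arrives at a barrier in free energy (harmonic, 1 atm) above the separated molecules at ωB97M-V/def2-TZVP//B3LYP-D3(BJ)/def2-SVP in the gas phase that comes to 35.8 kcal/mol. With the low modes treated after Grimme, the step has a barrier in free energy (low modes after Grimme, 1 atm) above the separated molecules at ωB97M-V/def2-TZVP//B3LYP-D3(BJ)/def2-SVP in the gas phase that comes to 36.5 kcal/mol.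

A standard state is the reference at which a free energy is quoted: a fixed molarity for a dissolved species, a fixed pressure for a gas. Changing that reference gives a barrier in free energy (harmonic, 1 M) above the separated molecules at ωB97M-V/def2-TZVP//B3LYP-D3(BJ)/def2-SVP in the gas phase that comes to 34.0 kcal/mol, and for the Grimme treatment it gives a barrier in free energy (low modes after Grimme, 1 M) above the separated molecules at ωB97M-V/def2-TZVP//B3LYP-D3(BJ)/def2-SVP in the gas phase that comes to 34.6 kcal/mol.

Next, keep the geometries and change the method. With the saddle point and the minima on both sides kept as optimised at B3LYP-D3(BJ)/def2-SVP, the barrier in electronic energy above the separated molecules in the gas phase comes to 12.6 kcal/mol at B3LYP-D3(BJ)/def2-SVP, 12.5 kcal/mol at B3LYP-D3(BJ)/6-31G(d), 12.0 kcal/mol at PBE0-D3(BJ)/def2-SVP and 22.1 kcal/mol at ωB97M-V/def2-TZVP. Two of those values can also be read as shifts. Set against B3LYP-D3(BJ)/def2-SVP, B3LYP-D3(BJ)/6-31G(d)//B3LYP-D3(BJ)/def2-SVP moves the barrier, counted from the separated molecules, by 0.1 kcal/mol, which counts as about the same, both in electronic energy in the gas phase. Set against B3LYP-D3(BJ)/def2-SVP, PBE0-D3(BJ)/def2-SVP//B3LYP-D3(BJ)/def2-SVP moves the barrier, counted from the separated molecules, by 0.6 kcal/mol, which counts as about the same, both in electronic energy in the gas phase.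

The solvent models come last. Going from the gas phase to a conductor-like polarizable continuum model of acetonitrile at B3LYP-D3(BJ)/def2-SVP, in electronic energy, raises the barrier, counted from the separated molecules, by 1.5 kcal/mol, while going from the gas phase to the SMD (solvation model based on density) continuum model of acetonitrile at B3LYP-D3(BJ)/def2-SVP, in electronic energy, moves the barrier, counted from the separated molecules, by 0.7 kcal/mol, which counts as about the same. Going from the gas phase to a conductor-like polarizable continuum model of toluene at B3LYP-D3(BJ)/def2-SVP, in electronic energy, moves the barrier, counted from the separated molecules, by 0.9 kcal/mol, which counts as about the same, while going from the gas phase to the SMD (solvation model based on density) continuum model of toluene at B3LYP-D3(BJ)/def2-SVP, in electronic energy, moves the barrier, counted from the separated molecules, by 0.8 kcal/mol, which counts as about the same.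

Finally, let us see where the step leads. The path ends with a reaction energy in electronic energy between the minima at the two ends of the path at B3LYP-D3(BJ)/def2-SVP in the gas phase that comes to -58.5 kcal/mol. The same two minima give a reaction energy in electronic energy between the minima at the two ends of the path at ωB97M-V/def2-TZVP//B3LYP-D3(BJ)/def2-SVP in the gas phase that comes to -49.8 kcal/mol. The separated species show a reaction energy in electronic energy between the separate, relaxed molecules of the two sides at ωB97M-V/def2-TZVP//B3LYP-D3(BJ)/def2-SVP in the gas phase that comes to -52.7 kcal/mol. On the reaction energy, the blind forecast of -38.0 kcal/mol for the reaction energy in electronic energy between the separate, relaxed molecules of the two sides at ωB97M-V/def2-TZVP//B3LYP-D3(BJ)/def2-SVP in the gas phase lies 14.7 kcal/mol over the calculated value.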